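Note to self on one radical step: `[C:3]1(=[CH:6]/[c:7]2[cH:1][cH:2]c([N+](=O)[O-])o2)/Oc2c(cc(cc2)Br)C1=O.[CH3:4]>>[CH3:4][C@@H:1]1[C:7](/[CH:6]=[C:3]2/C(=O)c3c(ccc(Br)c3)O2)OC([N+]([O-])=O)=[CH:2]1`.

First look at the structures: the forecaster thought that the methyl radical would attack C1, a ring carbon of the nitrofuran next to C7. In kind, the step is an attack of a small carbon radical at a ring carbon of a five-membered aromatic ring. As drawn, a single new bond appears, C1-C4 forms, and in the product C1 carries the methyl group and one hydrogen. The unpaired electron is drawn on C7 in the product.

The forecaster reasoned that the new bond would saturate C1 and cost the furan its aromatic character. Attack at this ring position should normally be less favourable than attack at the alpha position. The unpaired electron should spread from C7 through C6 and C3 into the unit that bears the ketone. The forecaster concluded that this spreading would keep the step clearly exothermic. The forecaster pictured the methyl radical as slightly nucleophilic and the substrate as strongly electron-poor; that polar match should lower the barrier somewhat. The forecaster reasoned from the barrier of methyl addition to simple alkenes; the penalty for the lost ring character should offset the gain from conjugation and polarity. The forecaster concluded that the barrier would sit near those simple cases. The forecaster expected an early transition state for an exothermic radical addition, so the forming C1-C4 bond should be long. The forecaster reasoned that the lost ring character would keep the transition state from being much earlier than that.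

Now the calculation: the scale is gas-phase electronic energy, from the separated molecules. The neural network potential OrbMol v2 gave both geometries and energies.

How high is the step? The calculation puts it at a barrier of 6.2 kcal/mol. The blind forecast of 7.0 kcal/mol for the barrier ended up 0.8 kcal/mol too high. For the energy balance of the step there is a reaction energy that comes to -32.0 kcal/mol between the isolated, relaxed molecules of both sides. The barrier is that of a single starting conformer.

Now the geometry, with the bonds around the ring taken one at a time. C7-C1 and C1-C2 share C1, the carbon under attack, while C6-C7 and C3-C6 make up the link to the other ring system. The optimised structures show a C7-C1 length of 1.37 Å at the start of the path, a C7-C1 distance of 1.39 Å at the saddle point and a C7-C1 distance of 1.51 Å in the path's last minimum. On the other side of C1, the computed geometries have C1-C2 of length 1.42 Å at the path's reactant end, a C1-C2 distance of 1.44 Å at the saddle and a C1-C2 distance of 1.51 Å at the end of the path. Out in the link, the bond from the furan ring to the vinyl carbon comes with a C6-C7 separation of 1.44 Å at the reactant end, a C6-C7 distance of 1.42 Å at the saddle and a C6-C7 distance of 1.35 Å at the end of the path. For the bond from the vinyl carbon to C3, the calculation returns C3-C6 measuring 1.33 Å in the path's first minimum, a C3-C6 distance of 1.34 Å at the saddle and a C3-C6 distance of 1.39 Å in the path's last minimum.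

The new bond is what remains to be read: the computed structures show a C1-C4 distance of 1.54 Å at the product end of the path and a C1-C4 distance of 2.29 Å at the saddle. The forecast of 2.30 Å for C1-C4 turned out 0.01 Å too long. The potential stands in for ωB97M-V with def2-TZVPD. To match DFT on like steps, the energy of the separated reactants was raised by four tenths of a kcal/mol.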